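Let us start with what the drawing tells us. Our reactant is `COC(=O)O[C:8](/[CH:1]=[CH:6]\[CH:2]=[CH2:4])=[CH2:3]`, an open chain of six carbons that runs C3, C8, C1, C6, C2, C4. Both ends, C3 and C4, are methylene carbons. C8 is the one carbon in the chain that bears a group of its own: an oxygen, and through it the methyl carbonate unit. C1, C6 and C2 each bear one hydrogen, and the middle double bond C6-C1 is drawn with the two chain arms on the same side.

The product is `COC(=O)O[C:8]1=[CH:1][CH:6]=[CH:2][CH2:4][CH2:3]1`. C4-C3 forms, so the chain closes to a six-membered carbocycle. Along the chain the double bonds trade places: C4-C2 drops to a single bond, C2-C6 rises to a double bond, C6-C1 drops to a single bond, C1-C8 rises to a double bond, and C8-C3 drops to a single bond. The carbonate oxygen stays on C8 throughout, and nothing within the carbonate changes as drawn.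

Now our questions. How high is the saddle point of this ring closure above the open triene? What does the closed ring give back? And how far does the answer depend on the level we put it to? For the bookkeeping, barriers are counted from the reactant at its lowest located minimum; unless something else is named they are given in electronic energy, in the gas phase, at B3LYP-D3(BJ)/def2-SVP. The saddle point and the minima on both sides were optimised there, and every other level is a single point on those structures.

At the geometry's own level the closure has a barrier in electronic energy above the reactant at its lowest located minimum at B3LYP-D3(BJ)/def2-SVP in the gas phase that comes to 27.0 kcal/mol. Across the step we find a reaction energy of -19.2 kcal/mol in electronic energy between the separate, relaxed molecules of the two sides at B3LYP-D3(BJ)/def2-SVP in the gas phase.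

We go on by name, beginning with the nearest relatives. The calculation finds that, set against B3LYP-D3(BJ)/def2-SVP, B3LYP/6-31G(d)//B3LYP-D3(BJ)/def2-SVP moves the barrier, counted from the reactant at its lowest located minimum, by 0.1 kcal/mol, which counts as about the same, both in electronic energy in the gas phase. With the triple-zeta basis, set against B3LYP-D3(BJ)/def2-SVP, B3LYP-D3(BJ)/def2-TZVP//B3LYP-D3(BJ)/def2-SVP moves the barrier, counted from the reactant at its lowest located minimum, by 0.3 kcal/mol, which counts as about the same, both in electronic energy in the gas phase, and the computed balance of the step is a reaction energy of -16.3 kcal/mol in electronic energy between the separate, relaxed molecules of the two sides at B3LYP-D3(BJ)/def2-TZVP//B3LYP-D3(BJ)/def2-SVP in the gas phase.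

Next come the other names. Set against B3LYP-D3(BJ)/def2-SVP, PBE0-D3(BJ)/def2-TZVP//B3LYP-D3(BJ)/def2-SVP lowers the barrier, counted from the reactant at its lowest located minimum, by 1.4 kcal/mol, both in electronic energy in the gas phase. Set against B3LYP-D3(BJ)/def2-SVP, M06-2X/def2-TZVP//B3LYP-D3(BJ)/def2-SVP raises the barrier, counted from the reactant at its lowest located minimum, by 2.1 kcal/mol, both in electronic energy in the gas phase. Set against B3LYP-D3(BJ)/def2-SVP, ωB97X-D/6-311+G(d,p)//B3LYP-D3(BJ)/def2-SVP raises the barrier, counted from the reactant at its lowest located minimum, by 1.6 kcal/mol, both in electronic energy in the gas phase.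

Let us write the whole row on the board: keeping the structures of the saddle point and of the minima on both sides as B3LYP-D3(BJ)/def2-SVP gave them, the barrier in electronic energy above the reactant at its lowest located minimum in the gas phase is 27.0 kcal/mol at B3LYP-D3(BJ)/def2-SVP, 27.1 kcal/mol at B3LYP/6-31G(d), 27.3 kcal/mol at B3LYP-D3(BJ)/def2-TZVP, 29.1 kcal/mol at M06-2X/def2-TZVP, 25.6 kcal/mol at PBE0-D3(BJ)/def2-TZVP and 28.6 kcal/mol at ωB97X-D/6-311+G(d,p).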